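`O=c1o[cH:5][cH:9][cH:2][cH:6]1.COC(=O)[C:4](Br)=[CH2:7]`

How does this pyrone ring take up a bromo ester alkene, and how high is the climb?

Let us begin by reading the groups off the drawing. In the six-membered ring, C5 is bonded to the ring oxygen, and C6 is bonded to the ring carbonyl carbon. C9 and C2 lie between them, and each carries a hydrogen. On the other partner, C4 carries the bromine and the ester group, while C7 is a bare methylene end. The step as drawn is `O=c1o[cH:5][cH:9][cH:2][cH:6]1.COC(=O)[C:4](Br)=[CH2:7]>>COC(=O)[C@:4]1(Br)[C@H:5]2OC(=O)[C@H:6]([CH:2]=[CH:9]2)[CH2:7]1`. The step drawn here, read from left to right, is a Diels-Alder reaction of a 2-pyrone with an alkene.

Compare the two sides of the drawing. Two bonds form, C6-C7 and C5-C4. C7-C4, C5-C9 and C2-C6 drop to single bonds, and C2-C9 rises to a double bond. C5 stays bonded to the ring oxygen and C6 to the ring carbonyl carbon, so that link remains in the drawn product as a bridge.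

Now, what would one expect from these structures alone? The forecaster argued that the unsubstituted end C7 would bond readily to C6. It reasoned that C5-C4 would join two substituted centres and trail. So the forecaster expected C6-C7 to change before C5-C4 along the path. The forecaster pictured a single stage with no intermediate. It expected the transition state to sit central on the path. The forecaster inferred a barrier value from the stabilisation the pyrone ring would give up and from an alkene it judged moderately activated.

Turning to the calculation, unless something else is named, an energy here is an electronic energy at B3LYP-D3(BJ)/def2-SVP in the gas phase and a barrier is counted from the complex of the two partners. For the bonds, bond orders are Wiberg bond orders in the IAO basis and charges are IAO charges.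

Take C6-C7 and C5-C4: once 23% of the stretch of the path in which the bonds change lies behind, the electronic energy at B3LYP-D3(BJ)/def2-SVP in the gas phase has come to 15.6 kcal/mol above the complex of the two partners; C6-C7 measures 2.32 Å (bond order 0.19), C5-C4 measures 2.60 Å (0.10).

Where does the transition state lie? The transition state comes at 47% of the stretch of the path in which the bonds change. The blind forecast that the transition state would be central holds: early or late is judged here by the bond orders: on average the two forming bonds have come 41% of their way at the transition state (early under 40%, late over 60%), which makes it central; the place on the way, in per cent of the stretch, is a second measure.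

How high is the barrier? The calculation finds a barrier that comes to 24.4 kcal/mol in electronic energy above the complex of the two partners at ωB97M-V/def2-TZVP//B3LYP-D3(BJ)/def2-SVP in the gas phase. Beside it stands a barrier that comes to 21.6 kcal/mol in electronic energy above the complex of the two partners at B3LYP-D3(BJ)/def2-SVP in the gas phase. The blind forecast of 22.0 kcal/mol for the barrier in electronic energy above the complex of the two partners at B3LYP-D3(BJ)/def2-SVP in the gas phase turned out 0.4 kcal/mol too high, which counts as a hit.

Do C6-C7 and C5-C4 change together or one after the other? C6-C7 has made half of its change by 46% of the stretch of the path in which the bonds change, and C5-C4 has made half of its change by 62% of that stretch. The blind forecast that C6-C7 would change before C5-C4 along the path has the numbers leaning in its favour: they put C6-C7 ahead, though not by enough on every measure for a firm call. For the path as a whole, the forecast that the path would run in one stage holds: along the path the bonds change in one stage.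

Now look again at C6-C7 and C5-C4: once 51% of the stretch of the path in which the bonds change lies behind, the electronic energy at B3LYP-D3(BJ)/def2-SVP in the gas phase has come to 21.3 kcal/mol above the complex of the two partners; C6-C7 measures 1.99 Å (bond order 0.55), C5-C4 measures 2.32 Å (0.34).

The point at 51% of that stretch is not the path's end: its energy stands 38.9 kcal/mol above the minimum at the product end of the path. For the whole step the calculation gives a -17.6 kcal/mol reaction energy in electronic energy between the minima at the two ends of the path at B3LYP-D3(BJ)/def2-SVP in the gas phase.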